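Let us stand at the reactant end of the path and simply read the molecule, `[H]/N=N/[CH:1]([NH2:8])[N:6](N)[CH:3]=[CH2:7]`. Find C1. It carries three nitrogen neighbours: the diazene group, the amino nitrogen N8 with its hydrogen H8, and N6. Now look at N6. It holds an amino group of its own and a vinyl group, C3 joined by a double bond to the methylene end C7.

What has to happen to reach the products, `[H]/N=N/[CH:1]=[N:8]/[H]` and `N/[N:6]=[CH:3]\[CH3:7]`? Go through the bonds with me. N6-C1 breaks, and that cut is what divides one molecule into two. H8-N8 breaks, and C7-H8 forms, so the hydrogen leaves the amino nitrogen and ends on the vinyl terminus, which becomes a methyl group. Around these three, the drawn bonds shift: C1-N8 rises to a double bond, C3-N6 rises to a double bond, and C7-C3 drops to a single bond. Count the reacting atoms, C1, N8, H8, C7, C3, N6, and you have the ring of six atoms that the transition state forms.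

That leaves you with three questions. Where on the path does the transition state lie? How high is it? And does the hydrogen travel while the fragments part, or at another time?

Two conventions come next. For energies, the level is B3LYP-D3(BJ)/def2-SVP in the gas phase and the energies are given in electronic energy, unless something else is named; a barrier is counted from the minimum at the reactant end of the path. For the bonds, the charges are IAO charges and the bond orders are of Wiberg's kind, in the IAO basis.

Now walk. Look at the gap that H8 has to cross and at the bond that joins the two fragments: 1% into the stretch of the path in which the bonds change, the electronic energy at B3LYP-D3(BJ)/def2-SVP in the gas phase stands at 11.5 kcal/mol above the minimum at the reactant end of the path; C7-H8 is 2.55 Å long (bond order 0.01), H8-N8 is 1.02 Å long (0.89), N6-C1 is 1.62 Å long (0.82).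

Where is the top? The calculation finds that the transition state lies at 72% of the stretch of the path in which the bonds change. Its height comes out as a 32.9 kcal/mol barrier in electronic energy above the minimum at the reactant end of the path at B3LYP-D3(BJ)/def2-SVP in the gas phase. Single-point energies on the same geometries give a 45.3 kcal/mol barrier in electronic energy above the minimum at the reactant end of the path at ωB97M-V/def2-TZVP//B3LYP-D3(BJ)/def2-SVP in the gas phase.

What about the sequence? Take the fragmentation and the arrival of the hydrogen as a pair: along the path N6-C1 changes before C7-H8. And the two bonds to H8 itself? Here along the path H8-N8 and C7-H8 change together.

Finally go to the product end and check the same three distances, asking where H8 now sits and how distant the two fragments are: 100% into the stretch of the path in which the bonds change, the electronic energy at B3LYP-D3(BJ)/def2-SVP in the gas phase stands at 10.1 kcal/mol above the minimum at the reactant end of the path; C7-H8 is 1.12 Å long (bond order 0.87), H8-N8 is 1.94 Å long (0.06), N6-C1 is 2.67 Å long (0.02).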